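Groups first, straight from the drawing: `C=CC[N+:5](=[CH2:9])[O-:2].COC(=O)[CH:8]=[CH2:6]>>C=CC[N:5]1[CH2:9][CH2:6][C@@H:8](C(=O)OC)[O:2]1`. As drawn, from left to right, this step is a 1,3-dipolar cycloaddition of a nitrone to an alkene.

On the nitrone, N5 carries the positive formal charge and three substituents: an allyl group, the oxygen O2 with the negative formal charge, and the methylene end C9, joined to N5 by a double bond. The allyl group therefore sits on the middle atom of the three-atom unit O2, N5, C9. C9 bears two hydrogens and nothing else. The other molecule is methyl acrylate, and its alkene has two unlike ends. C6 is a methylene end with two hydrogens. C8 bears one hydrogen and the methyl ester group, attached through its carbonyl carbon, which puts the ester group directly on a reacting atom.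

Two bonds form: C9-C6 forms between the two methylene ends, and O2-C8 forms between the oxygen and the carbon bearing the ester group. C9-N5 drops to a single bond, and C6-C8 drops to a single bond. O2 stays attached to N5 in the drawing, and the drawn product carries no formal charge on either atom. The carbon-carbon double bond of the allyl group and the ester group are drawn the same on both sides. The transition state is exo, with the ester carbonyl group s-cis to the C6-C8 double bond and the reacting atoms in a ring of five atoms.

The product has a new saturated ring of five atoms, in which N5 keeps the allyl group and C8, now a stereocentre, bears the ester group, a hydrogen and the new bond to O2.

Barriers from the complex of the two partners, in electronic energy, in the gas phase, on geometries optimised at B3LYP-D3(BJ)/def2-SVP. The two molecules first bind to a complex that lies 8.8 kcal/mol below them at B3LYP-D3(BJ)/def2-SVP; from the separated molecules the saddle point stands at 1.0 kcal/mol: the barriers here count from the complex, where the climb starts. The depth of the complex is no sharp number here: in a double-zeta basis close partners borrow each other's basis functions, and that lowers both the complex and the transition state by a few kcal/mol against the separated molecules. The barrier of this step: 9.8 kcal/mol at B3LYP-D3(BJ)/def2-SVP; 13.3 kcal/mol at ωB97M-V/def2-TZVP; the move, +3.5 kcal/mol. Of its class 386 steps are computed alike: for them that move has a median of +2.8 kcal/mol, and eight of ten lie between +1.4 kcal/mol and +4.1 kcal/mol: this step lies inside that span. The barrier at B3LYP-D3(BJ)/def2-SVP with the class's median added came within 1.4 kcal/mol of the barrier at ωB97M-V/def2-TZVP in eight of ten or more of these steps: allow for as much on a next step of the class. On this step itself 9.8 kcal/mol with the median added gives 12.6 kcal/mol, 0.7 kcal/mol from the 13.3 kcal/mol at ωB97M-V/def2-TZVP: within that allowance; with nothing added the two barriers lie 3.5 kcal/mol apart; this step is one of the 386 steps counted.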